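I start with the bonds, and I read them off the drawing: `CCOC(=O)[C:11]1=[CH:3][C@H:7]2[CH2:10][CH2:4][C@@H:6]1[C:1](C#N)=[C:5]2C#N>>CCOC(=O)[c:11]1[cH:3][cH:7][c:5](C#N)[c:1](C#N)[cH:6]1.[CH2:10]=[CH2:4]`. Two bonds have to break, C7-C10 and C6-C4. As drawn, no bond forms between atoms that were apart. C4 and C10 stay joined. C4-C10 rises to a double bond, and that pair leaves as `[CH2:10]=[CH2:4]`. C6 and C7 are the bridgeheads, and three two-carbon bridges join them. One bridge is C4-C10. Another is C3-C11, with the ester group on C11. The third is C1-C5, with a cyano group on each carbon. Once the ethylene bridge has gone, C11, C3, C7, C5, C1 and C6 make up one six-membered ring, `CCOC(=O)c1ccc(C#N)c(C#N)c1`.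

As drawn, from left to right, this step is a retro-Diels-Alder loss of an alkene from a bicyclooctadiene to an arene.

I have one saddle point, and now I need its height. How high is it? Does the number move when I change the level? Does a continuum solvent move it? Where does the path end?

I fix the convention now: energies are given in electronic energy at ωB97M-V/def2-TZVP//B3LYP-D3(BJ)/def2-SVP in the gas phase, unless something else is named, and a barrier is counted from the reactant at its lowest located minimum. On that footing, the calculation arrives at a barrier in electronic energy above the reactant at its lowest located minimum at ωB97M-V/def2-TZVP//B3LYP-D3(BJ)/def2-SVP in the gas phase that comes to 36.6 kcal/mol.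

Now I vary the level and leave the structures alone. Keeping the structures of the saddle point and of the minima on both sides as B3LYP-D3(BJ)/def2-SVP gave them, the barrier in electronic energy above the reactant at its lowest located minimum in the gas phase is 30.5 kcal/mol at B3LYP-D3(BJ)/def2-SVP, 34.8 kcal/mol at PBE0-D3(BJ)/def2-TZVP, 37.5 kcal/mol at ωB97X-D/6-311+G(d,p), 37.1 kcal/mol at ωB97X-D/def2-TZVP and 36.6 kcal/mol at ωB97M-V/def2-TZVP.

I measure each against the level that made the geometries. Going from B3LYP-D3(BJ)/def2-SVP to PBE0-D3(BJ)/def2-TZVP//B3LYP-D3(BJ)/def2-SVP, in electronic energy in the gas phase, raises the barrier, counted from the reactant at its lowest located minimum, by 4.3 kcal/mol. Next, going from B3LYP-D3(BJ)/def2-SVP to ωB97X-D/6-311+G(d,p)//B3LYP-D3(BJ)/def2-SVP, in electronic energy in the gas phase, raises the barrier, counted from the reactant at its lowest located minimum, by 7.0 kcal/mol. With the other basis set, going from B3LYP-D3(BJ)/def2-SVP to ωB97X-D/def2-TZVP//B3LYP-D3(BJ)/def2-SVP, in electronic energy in the gas phase, raises the barrier, counted from the reactant at its lowest located minimum, by 6.6 kcal/mol.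

Solvent comes last. I begin with the polar one. Going from the gas phase to a conductor-like polarizable continuum model of acetonitrile at B3LYP-D3(BJ)/def2-SVP, in electronic energy, moves the barrier, counted from the reactant at its lowest located minimum, by 0.7 kcal/mol, which counts as about the same. The second model there is next: going from the gas phase to the SMD (solvation model based on density) continuum model of acetonitrile at B3LYP-D3(BJ)/def2-SVP, in electronic energy, moves the barrier, counted from the reactant at its lowest located minimum, by 0.0 kcal/mol, which counts as about the same.

I turn to the other solvent. Going from the gas phase to a conductor-like polarizable continuum model of toluene at B3LYP-D3(BJ)/def2-SVP, in electronic energy, moves the barrier, counted from the reactant at its lowest located minimum, by 0.4 kcal/mol, which counts as about the same. Its second model remains: going from the gas phase to the SMD (solvation model based on density) continuum model of toluene at B3LYP-D3(BJ)/def2-SVP, in electronic energy, moves the barrier, counted from the reactant at its lowest located minimum, by 0.5 kcal/mol, which counts as about the same.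

That leaves the far end of the path.

I note a reaction energy in electronic energy between the minima at the two ends of the path at B3LYP-D3(BJ)/def2-SVP in the gas phase that comes to 0.3 kcal/mol.

I close on a reaction energy in electronic energy between the minima at the two ends of the path at ωB97M-V/def2-TZVP//B3LYP-D3(BJ)/def2-SVP in the gas phase that comes to 3.8 kcal/mol.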